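`CC[C:1]#[CH:9].Cl[B:3](Cl)[Cl:2]`

The bonds to make are C1-B3 and C9-Cl2, the bond to break is B3-Cl2, and the drawing is `CC[C:1]#[CH:9].Cl[B:3](Cl)[Cl:2]>>CC/[C:1](=[CH:9]/[Cl:2])[B:3](Cl)Cl`. The step drawn here, read from left to right, is a haloboration of an alkyne, boron and the halogen adding to one side over four centres. On the left stand two molecules. One is a terminal alkyne with its triple bond between C1 and C9; the ethyl group stands on C1 and a hydrogen on C9. The other is boron trichloride, with three chlorines on B3, one of them Cl2. On the right stands one molecule, an alkene that carries a dichloroboryl group on C1 and a chlorine on C9, with the ethyl group and the hydrogen still in their places. C1-C9, drawn triple on the left, is drawn double on the right. That double bond is drawn with Cl2 on the same side as B3 and on the opposite side from the ethyl group, which puts the hydrogen of C9 on the side of the ethyl group. A single level serves throughout, B3LYP-D3(BJ)/def2-SVP in the gas phase, for geometries and harmonic frequencies too; each reaction energy is the difference between the separate, relaxed molecules of the two sides: what the product side has, less what the reactant side has; in this class two molecules become one. The correction of this step is +2.9 kcal/mol: its reaction energy is -18.8 kcal/mol in electronic energy and -15.9 kcal/mol with zero-point energy. Every vibration keeps some energy even at absolute zero, its zero-point energy; where two molecules join, part of their translation and rotation turns into new vibrations, which add to the product side's zero-point energy. Leaving the class aside and counting all 22,029 computed steps in which two molecules become one, none larger than 28 non-hydrogen atoms, the corrections centre on a median of +4.5 kcal/mol, with four in five between +3.4 kcal/mol and +5.6 kcal/mol; for a step whose class is not counted, that gives: electronic reaction energy plus 4.5 kcal/mol, margin 1.1 kcal/mol. That margin comes from the classes counted, most of them cycloadditions, and holds less often outside them. Narrowed to this class (62 counted steps) the median correction is +2.7 kcal/mol and four in five fall between +2.4 kcal/mol and +3.1 kcal/mol; this step's own correction lies inside that range. For a further step of the class: add 2.7 kcal/mol to its electronic reaction energy to obtain the one with zero-point energy; margin 0.4 kcal/mol, as far as that range reaches from the median; such a margin covers the correction alone and says nothing of how accurate either reaction energy is. On this step, by the count of molecules alone, -18.8 kcal/mol plus 4.5 kcal/mol gives -14.3 kcal/mol, 1.6 kcal/mol from the computed -15.9 kcal/mol: outside the count's margin of 1.1 kcal/mol. The class's rule on this step: -18.8 kcal/mol plus 2.7 kcal/mol gives -16.1 kcal/mol, 0.2 kcal/mol from the computed -15.9 kcal/mol, inside the class's margin of 0.4 kcal/mol; here the class's rule comes nearer.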